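`CC(=O)/[CH:8]=[CH:7]/[O:6][CH2:1]/[CH:5]=[CH:9]/C`

An acetyl group sits on C8 and a methyl group sits on C9, and these two carbons stand at the two ends of one chain of six atoms. The step as drawn is `CC(=O)/[CH:8]=[CH:7]/[O:6][CH2:1]/[CH:5]=[CH:9]/C>>CC(=O)[C@H:8]([C@@H:9](C)[CH:5]=[CH2:1])[CH:7]=[O:6]`. Along that chain, C8 is double-bonded to C7, C7 carries the ether oxygen O6, O6 is joined to the methylene carbon C1, C1 is joined to C5, and C5 is double-bonded to C9.

Which bonds have to change? Set the two sides against each other and the answer can be read off. C8-C9 forms, and it joins the two ends of the chain. O6-C1 breaks, so the ether link is gone. The other four bonds of the chain change order: C7-O6 rises to a double bond, C1-C5 rises to a double bond, C8-C7 drops to a single bond and C5-C9 drops to a single bond.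

What does that make of the molecule? The product is `[CH2:1]=[CH:5][C@H:9](C)[C@H:8]([CH:7]=[O:6])C(C)=O`. C7 and O6 now form an aldehyde group on C8, so C8 stands between two carbonyl groups and also carries C9. C9 carries the methyl group and a vinyl group made up of C5 and C1. Both C8 and C9 are stereocentres as drawn.

What shape does the step pass through? At the saddle point the six reacting atoms form a ring, and the calculation has that ring as a chair.

How high is the barrier of this step, and how far does the figure differ from one setting to another?

No structure was relaxed in a solvent: each number there rests on single points at the gas-phase geometries and is set against the gas phase; energies are electronic, at B3LYP-D3(BJ)/def2-SVP, the barrier counted from the minimum at the reactant end of the path; 0.5 kcal/mol or less counts as about the same. For this reorganisation of the chain the calculation finds a barrier of 27.5 kcal/mol in the gas phase. In the conductor-like model acetonitrile lowers the barrier by 1.4 kcal/mol and toluene lowers it by 0.7 kcal/mol. The acetyl group on C8 stays intact on both sides of the step. In SMD acetonitrile lowers the barrier by 0.9 kcal/mol and toluene lowers it by 0.1 kcal/mol: the second counts as about the same as in the gas phase. For toluene SMD leaves the barrier 0.6 kcal/mol above the conductor-like model's, the larger of the two gaps between the models.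

Which atoms take part in the charge count? By charge is meant the IAO charge. The labelled atoms are the six of the chain as drawn, C8, C7, O6, C1, C5 and C9, and at them C8-C9 forms, O6-C1 breaks, C7-O6 and C1-C5 rise to double bonds, and C8-C7 and C5-C9 drop to single bonds. The labelled atoms bear 0.14 e more charge, whatever its sign, at the transition state than at the reactant end of the path. Take 100 steps computed alike whose labelled atoms bear over 0.10 e more charge, signs aside, at the transition state: acetonitrile in the conductor-like model lowers the barrier in 64 of them, leaves it about the same in 20 and raises it in 16; this step is among the 64 with the lower barrier; in SMD acetonitrile lowers this step's barrier.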